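Notes for later me. `C=[C:9]1[N:10](N)[C:13](N)=[N:14][N:3]1C>>C/[N:3]=[N:14]/[C-:13]=[NH2+].C=[C:9]=[N:10]N` is the first reaction and `N[c:11]1[cH:7][n:12][cH:2][n:5]1N>>N/[C:11]([C@@H:7]1[N:12]=[CH:2]1)=[N:5]\N` is the second reaction. Do the two barriers keep their order and their distance from each other on the way from electronic energy to free energy?

Structures come before any number. The reactant of the first reaction is `C=[C:9]1[N:10](N)[C:13](N)=[N:14][N:3]1C`. It is a five-membered ring made of two carbons and three nitrogens. Going round, the ring atoms are C9, N10, C13, N14 and N3, and N3 is joined back to C9. C9 carries a methylene group outside the ring, drawn with a double bond. N10 carries an amino group, C13 carries another amino group, and N3 carries a methyl group. Inside the ring, C13 and N14 are drawn with a double bond, and the other four ring bonds are drawn single. Two ring bonds are cut: N10-C13 breaks and N3-C9 breaks. No new bond forms. The two cuts split the ring into a two-atom part, C9 with N10, and a three-atom part, C13 with N14 and N3.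

One fragment is `C=[C:9]=[N:10]N`. In it N10-C9 rises to a double bond. C9 now holds two double bonds in a row, one to the methylene carbon and one to N10, and N10 still has its amino group. The other fragment is `C/[N:3]=[N:14]/[C-:13]=[NH2+]`. In it N3-N14 rises to a double bond, C13-N14 drops to a single bond, and N3 still has its methyl group. C13 is drawn with a formal negative charge, and the nitrogen that was its amino group is drawn double-bonded to C13 with a formal positive charge. New at the end are a cumulated pair of double bonds, a nitrogen-nitrogen double bond and a pair of formal charges. The ring is gone.

The reactant of the second reaction is `N[c:11]1[cH:7][n:12][cH:2][n:5]1N`. This is again a five-membered ring, here with three carbons and two nitrogens. Going round, the atoms are C11, C7, N12, C2 and N5, and N5 is joined back to C11. C11 carries an amino group and N5 carries an amino group. C7 and C2 each carry one hydrogen, and N12 has nothing attached outside the ring. One bond is cut and one is made: N5-C2 breaks, and C2-C7 forms. C7, N12 and C2 are then joined in a ring of their own. That new ring has three members. Alongside, C11-C7 drops to a single bond and N5-C11 rises to a double bond. The product is `N/[C:11]([C@@H:7]1[N:12]=[CH:2]1)=[N:5]\N`. The small ring hangs on C11 through C7, which is drawn as a stereocentre. C11 also has its amino group and a double bond to N5, and N5 still has its amino group.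

Alike, read off the drawings: both reactants are five-membered rings of carbon and nitrogen. Both have one amino group on a ring nitrogen and one on the ring carbon next to it. Both give up that ring by cutting a carbon-nitrogen ring bond. Both end with an amino group on a nitrogen that is double-bonded to carbon. Unlike: one ring has a methyl and a methylene group and a nitrogen-nitrogen ring bond, and the other has none of these. One product set is drawn with formal charges, the other with none. One reaction makes a carbon-carbon bond and a new ring, and the other makes no bond at all.

By the count of molecules and the part played by hydrogen, the first reaction's one reactant molecule ends as two molecules, the second reaction's stays one; in neither is a hydrogen among the atoms whose bonds form or break.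

Now the energies. The level is ωB97M-V/def2-TZVP on geometries from B3LYP-D3(BJ)/def2-SVP in the gas phase throughout; each barrier is counted from the minimum at the reactant end of the path. The frequencies at B3LYP-D3(BJ)/def2-SVP give the zero-point and thermal terms; the temperature is 298.15 K. The barrier of the first reaction, kind by kind, in kcal/mol: 90.7 (electronic energy), 86.7 (with zero-point energy), 87.4 (enthalpy), 85.4 (free energy, harmonic, 1 atm), 85.8 (free energy, low modes after Grimme, 1 M). From electronic energy to free energy, the second reaction's barrier in kcal/mol reads 89.9, 86.5 (zero-point energy added), 86.8 (enthalpy), 86.1 (free energy, harmonic, 1 atm), 86.3 (free energy, low modes after Grimme, 1 M).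

What does the zero-point term do to each barrier? In the calculation, adding zero-point energy moves the first reaction's barrier by -4.0 kcal/mol and the second reaction's by -3.4 kcal/mol: the first reaction's step is the lower by 0.6 kcal/mol. Next rung of the ladder: from enthalpy to free energy (harmonic, 1 atm) the second reaction's barrier shifts by -0.7 kcal/mol and the first reaction's by -2.0 kcal/mol; 1.3 kcal/mol lies between the two steps, and the higher one is the second reaction's. Where do the two zero-point steps sit among other computed reactions of their own kind? The first reaction's zero-point step, -4.0 kcal/mol, lies between the first and the last tenth of the 1,588 computed reactions in which one molecule ends as more: median -4.2 kcal/mol, first and last tenth -6.1 kcal/mol and -2.3 kcal/mol. Among the 5,363 computed reactions in which one molecule stays one the zero-point step has a median of -2.2 kcal/mol and its first and last tenth at -3.9 kcal/mol and -0.9 kcal/mol: the second reaction's, -3.4 kcal/mol, lies between these two tenths. Then the standard state. A move of the standard state from 1 atm to 1 M changes neither free-energy barrier: one species goes in and one saddle point comes out in each reaction. Back to the opening question: the two barriers, within 1.0 kcal/mol of each other in electronic energy, lie 0.5 kcal/mol apart in free energy (low modes after Grimme, 1 M), the second reaction's the higher. How often does a pair of this kind sort its zero-point steps this way? As in 66 of 100 pairs of this kind, the reaction whose molecule ends as more has the lower zero-point step.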